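`c1cncc(C2(c3cccnc3)C[C:4](=[O+:7][O-:2])C2)c1`

The bonds at stake are C4-O2 and C4-O7, in `c1cncc(C2(c3cccnc3)C[C:4](=[O+:7][O-:2])C2)c1>>c1cncc(C2(c3cccnc3)C[C:4]3(C2)[O:2][O:7]3)c1`. On the left, C4 is joined to O7 by a double bond, O7 bears the positive formal charge, and O2, attached to O7 alone, bears the negative one. C4 is a member of a four-membered carbon ring, and the ring carbon across from it bears two pyridine rings. C4-O2 forms and closes a three-membered ring of C4, O2 and O7. C4-O7 drops to a single bond. The step drawn here, read from left to right, is a closure of a carbonyl oxide to a dioxirane.

The saddle point and the minima on both sides were optimised at B3LYP-D3(BJ)/def2-SVP, and every other level in this discussion is a single point on those geometries. How high is the barrier at the geometry's own level? What do the other levels give on the same structures, for the barrier and for the reaction energy? Unless something else is named, barriers are counted from the reactant at its lowest located minimum and given in electronic energy, in the gas phase, at B3LYP-D3(BJ)/def2-SVP.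

For this closure the calculation finds a barrier of 19.6 kcal/mol above the reactant at its lowest located minimum, in electronic energy at B3LYP-D3(BJ)/def2-SVP in the gas phase. The first single point returns a barrier of 18.8 kcal/mol above the reactant at its lowest located minimum, in electronic energy at B3LYP-D3(BJ)/def2-TZVP//B3LYP-D3(BJ)/def2-SVP in the gas phase. The second returns a barrier of 20.0 kcal/mol above the reactant at its lowest located minimum, in electronic energy at ωB97X-D/def2-SVP//B3LYP-D3(BJ)/def2-SVP in the gas phase. The third returns a barrier of 19.3 kcal/mol above the reactant at its lowest located minimum, in electronic energy at ωB97X-D/6-311+G(d,p)//B3LYP-D3(BJ)/def2-SVP in the gas phase.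

Now the reaction energies, for the passage from `[O-][O+]=C1CC(c2cccnc2)(c2cccnc2)C1` to `c1cncc(C2(c3cccnc3)CC3(C2)OO3)c1`. The geometry's own level assigns the closure a -22.3 kcal/mol reaction energy between the reactant and the product, each at its lowest located minimum, in electronic energy at B3LYP-D3(BJ)/def2-SVP in the gas phase. The first single point assigns it a -19.9 kcal/mol reaction energy between the reactant and the product, each at its lowest located minimum, in electronic energy at B3LYP-D3(BJ)/def2-TZVP//B3LYP-D3(BJ)/def2-SVP in the gas phase. The second assigns it a -26.4 kcal/mol reaction energy between the reactant and the product, each at its lowest located minimum, in electronic energy at ωB97X-D/def2-SVP//B3LYP-D3(BJ)/def2-SVP in the gas phase. The third assigns it a -23.3 kcal/mol reaction energy between the reactant and the product, each at its lowest located minimum, in electronic energy at ωB97X-D/6-311+G(d,p)//B3LYP-D3(BJ)/def2-SVP in the gas phase.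

Each single point can now be set beside the geometry's own level, in the same sequence. In electronic energy in the gas phase, the change from B3LYP-D3(BJ)/def2-SVP to B3LYP-D3(BJ)/def2-TZVP//B3LYP-D3(BJ)/def2-SVP moves the barrier, counted from the reactant at its lowest located minimum, by 0.8 kcal/mol: the two values count as about the same. For the second single point, in electronic energy in the gas phase, the change from B3LYP-D3(BJ)/def2-SVP to ωB97X-D/def2-SVP//B3LYP-D3(BJ)/def2-SVP moves the barrier, counted from the reactant at its lowest located minimum, by 0.4 kcal/mol: the two values count as about the same. For the third, in electronic energy in the gas phase, the change from B3LYP-D3(BJ)/def2-SVP to ωB97X-D/6-311+G(d,p)//B3LYP-D3(BJ)/def2-SVP moves the barrier, counted from the reactant at its lowest located minimum, by 0.3 kcal/mol: the two values count as about the same.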